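`c1cc[c:7]2[c:6](c1)[C@H:3](c1ncco1)[CH2:2]2>>c1cc[c:7](=[CH2:2])/[c:6](=[CH:3]/c2ncco2)c1`

`C1CC([C@H:3]2[c:6]3[cH:4][cH:11][cH:1][cH:5][c:7]3[CH2:2]2)C1>>C1CC(/[CH:3]=[c:6]2\[cH:4][cH:11][cH:1][cH:5][c:7]2=[CH2:2])C1`

As drawn, from left to right, either reaction is an electrocyclic ring opening of a cyclobutene.

The core stays the same in both reactions: a benzene ring fused to a four-membered ring whose atoms are C2, C3, C6 and C7. C6 and C7 are the two fusion carbons. C2 is a methylene carbon attached to C7, and C3 is a stereocentre attached to C6, carrying one hydrogen and the varied group. In the oxazol-2-yl member and the cyclobutyl member alike, one bond breaks: C2-C3, the link between the two saturated carbons of the four-membered ring. No new bond joins atoms that were apart. C2-C7 rises to a double bond, C6-C3 rises to a double bond, and C6-C7 drops to a single bond. The one group that is changed sits directly on C3, an atom of the breaking bond. In the oxazol-2-yl member it is a five-membered ring holding one oxygen and one nitrogen, joined through the carbon between those two atoms. In the cyclobutyl member it is a saturated four-membered carbon ring, joined through one of its carbons. Each product is a six-membered carbon ring with two exocyclic double bonds on neighbouring atoms: C7 carries the methylene end C2, and C6 carries C3, which keeps its group and its hydrogen.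

One set of geometries, from B3LYP-D3(BJ)/def2-SVP, serves both kinds of energy, and the harmonic frequencies come from there too; the level and the medium stay the same throughout: B3LYP-D3(BJ)/def2-SVP, in the gas phase; gaps of 1.0 kcal/mol or less are left uncalled; a barrier means, for both members, the height above the reactant at its lowest located minimum; a zero-point-corrected energy holds the electronic energy and the zero-point energy of the harmonic vibrations. The oxazol-2-yl member comes to a barrier of 32.7 kcal/mol in electronic energy, the cyclobutyl member to one of 39.8 kcal/mol; the gap is 7.1 kcal/mol, and the lower barrier is the oxazol-2-yl member's. For the oxazol-2-yl member the barrier in the zero-point-corrected energy is 30.6 kcal/mol, for the cyclobutyl member it is 37.4 kcal/mol; between the two lies a gap of 6.8 kcal/mol, the oxazol-2-yl member being the lower. The oxazol-2-yl member's barrier moves by -2.1 kcal/mol from electronic energy to the zero-point-corrected energy, the cyclobutyl member's by -2.4 kcal/mol; the gap between the two, counted as the cyclobutyl member's barrier less the oxazol-2-yl member's, changes from +7.1 kcal/mol to +6.8 kcal/mol, by 0.3 kcal/mol. Across 177 counted pairs of 120 reactions in this class, the same change of the kind of energy moves a barrier by 1.8 kcal/mol in the median and a pair's gap by 0.1 kcal/mol, sizes without sign; eight of ten gaps move by 0.3 kcal/mol or less; counted over the 110 pairs whose gap is called in electronic energy: the same order in the zero-point-corrected energy in 109, the other order in none, too close to call in 1; this pair is one of those counted. For a further pair of this class, the gap in electronic energy carries over to the zero-point-corrected energy as it is, within 0.3 kcal/mol in eight cases of ten; a barrier by itself moves by 1.8 kcal/mol in the median, at least twice as far as a gap (0.1 kcal/mol); these numbers leave aside how near the harmonic treatment comes to the truth. This pair's gap moves by 0.3 kcal/mol, within the allowance of 0.3 kcal/mol; the order of the two holds, with the oxazol-2-yl member the lower in electronic energy as in the zero-point-corrected energy.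

How often such an estimate holds was counted on some computed cases of the class; for further cases it may hold less often.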